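Question: which bonds does the step below make, and what margin belongs on a further step of its class?

In `CC(=O)[N-:6][N+:5](C)=[CH2:3].CC(=O)O[CH:9]=[CH2:4]>>CC(=O)O[C@@H:9]1[N:6](C(C)=O)[N:5](C)[CH2:3][CH2:4]1`, an acetyl group sits on N6, a methyl group sits on N5, and an acetoxy group sits on C9 through its ester oxygen, while C3 and C4 are methylene ends. The step drawn here, read from left to right, is a 1,3-dipolar cycloaddition of an azomethine imine to an alkene.

The dipole `[CH2:3]=[N+:5](C)[N-:6]C(C)=O` is built on the chain of C3, N5 and N6: C3 is joined to N5 by a double bond, N5 carries the formal positive charge, and N6 carries the formal negative charge. The alkene `[CH2:4]=[CH:9]OC(C)=O` is vinyl acetate, with its double bond between C4 and C9 and one hydrogen on C9. The product `CC(=O)O[C@H:9]1[CH2:4][CH2:3][N:5](C)[N:6]1C(C)=O` has no formal charges and contains one five-membered ring of two nitrogen atoms and three carbon atoms. On the product side, C3-C4 forms between the two methylene ends, and N6-C9 forms between the acetylated nitrogen and the carbon that bears the acetoxy group. C3-N5 drops to a single bond, and C4-C9 drops to a single bond. N6 now carries three single bonds. C9 is a stereocentre in the product, with the acetoxy oxygen, N6, C4 and a hydrogen as its four substituents.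

Electronic energies in the gas phase are used throughout; reaction energies are differences between the separate, relaxed molecules of the two sides; one set of geometries, optimised at B3LYP-D3(BJ)/def2-SVP, serves both levels. This step's reaction energy is -50.4 kcal/mol at B3LYP-D3(BJ)/def2-SVP and -42.4 kcal/mol at B3LYP-D3(BJ)/def2-TZVP: the reaction energy shifts by +8.0 kcal/mol. For this class (238 counted steps), the median shift is +8.8 kcal/mol, with eight of ten between +8.0 kcal/mol and +10.1 kcal/mol; this step, one of those counted, lies at the lower end of that span. Given a further step of the class, add 8.8 kcal/mol to the value at B3LYP-D3(BJ)/def2-SVP, and the result estimates its reaction energy at B3LYP-D3(BJ)/def2-TZVP, allowing 1.3 kcal/mol, that span's farthest reach from its median; it is the shift's spread that the margin measures: how near either level comes to the true value is another matter. This step by the rule: -50.4 kcal/mol plus 8.8 kcal/mol comes to -41.6 kcal/mol; the value computed at B3LYP-D3(BJ)/def2-TZVP is -42.4 kcal/mol; 0.8 kcal/mol apart, inside the margin.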